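Let us begin with what we can read off the board. In `O=Cc1ccc([C:6]#[N+:9][S-:4])cc1` we have a chain of three atoms: C6 at one end, N9 in the middle with a positive formal charge, and S4 at the other end with a negative formal charge. C6 carries the aryl ring, and that ring bears a formyl group para to C6. In `CO[CH:2]=[CH2:7]` the methoxy group sits on C2, while C7 is a bare methylene end.

Each end of the chain must find an end of the double bond, and there are two ways to pair them. On the path we call substituted carbon at carbon, C6-C2 forms and S4-C7 forms, and we arrive at `CO[C@@H:2]1[CH2:7][S:4][N:9]=[C:6]1c1ccc(C=O)cc1`. On the path we call substituted carbon at sulfur, C6-C7 forms and S4-C2 forms, and we arrive at `CO[C@H:2]1[CH2:7][C:6](c2ccc(C=O)cc2)=[N:9][S:4]1`. Each product holds a five-membered ring. On both paths C2-C7 drops to a single bond and C6-N9 drops to a double bond.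

What would someone have said from these drawings alone? The forecaster reasoned that the methoxy group would push electron density outward onto C7. It reasoned that the formyl group would draw electron density from the chain and that C6 would carry the largest coefficient of the chain's empty orbital. The best orbital match should then pair C6 with C7 and leave S4 for C2. The forecaster argued that the negatively charged S4 would be the natural partner for C2, the carbon expected to carry positive character. It judged that C2 with its methoxy group would have an easier approach to S4 than to the aryl-bearing C6. The forecaster expected that the substituted carbon at sulfur path would have the lower barrier, and it guessed the size of the gap.

Unless something else is named, an energy here is an electronic energy at ωB97M-V/def2-TZVP on geometries from B3LYP-D3(BJ)/def2-SVP in the gas phase, and a barrier is counted from the separated molecules. As to the two barriers, the blind forecast that the substituted carbon at sulfur path would have the lower barrier holds: the barrier in electronic energy above the separated molecules at ωB97M-V/def2-TZVP//B3LYP-D3(BJ)/def2-SVP in the gas phase on the substituted carbon at sulfur path, 8.6 kcal/mol, is lower than that on the substituted carbon at carbon path, 12.5 kcal/mol. The blind forecast of 3.0 kcal/mol for the gap by which the substituted carbon at sulfur path would lie below the other, both barriers taken in electronic energy above the separated molecules at ωB97M-V/def2-TZVP//B3LYP-D3(BJ)/def2-SVP in the gas phase, came out 0.9 kcal/mol too small, which counts as a hit.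

Now let us walk along each path to its transition state. Bond orders are Wiberg bond orders in the IAO basis, at B3LYP-D3(BJ)/def2-SVP. Take the pairing of C2 with C6: C6-C2 stands at 33% of its change in bond order at the transition state of the substituted carbon at carbon path, and S4-C7 stands at 30% of its change in bond order. Now the other pairing, with C2 on S4: C6-C7 stands at 28% of its change in bond order at the transition state of the substituted carbon at sulfur path, and S4-C2 stands at 17% of its change in bond order.

Setting the two saddle points side by side, the substituted carbon at sulfur path is favoured over the substituted carbon at carbon path, of the paths computed, and the barrier in electronic energy above the separated molecules at ωB97M-V/def2-TZVP//B3LYP-D3(BJ)/def2-SVP in the gas phase of the substituted carbon at sulfur path lies 3.9 kcal/mol below that of the substituted carbon at carbon path.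

How far along are the two saddle points? The mean share of their change in bond order that the two forming bonds have made at the transition state of the substituted carbon at sulfur path, 23%, is smaller than that at the transition state of the substituted carbon at carbon path, 32%. For the place on the path, the transition state is early in both paths. And how evenly do the two forming bonds share the work? The synchronicity at the transition state of the substituted carbon at sulfur path, 0.75, is smaller than that at the transition state of the substituted carbon at carbon path, 0.95.

What about the products at the far end of each path? The reaction energy in electronic energy between the separate, relaxed molecules of the two sides at ωB97M-V/def2-TZVP//B3LYP-D3(BJ)/def2-SVP in the gas phase on the substituted carbon at sulfur path, -51.8 kcal/mol, is lower than that on the substituted carbon at carbon path, -48.8 kcal/mol.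

Let us also ask how much of the gap hangs on the method behind the energies. The barrier in electronic energy above the separated molecules at B3LYP-D3(BJ)/def2-SVP in the gas phase on the substituted carbon at sulfur path, 3.3 kcal/mol, is lower than that on the substituted carbon at carbon path, 7.6 kcal/mol.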